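This case starts at the reactant end of the path, with the two partners as separate molecules and every bond as drawn on the left of the reaction: `C=CC[N+:3](=[CH2:4])[O-:7].O=C/[CH:1]=[CH:6]/C(F)(F)F>>C=CC[N:3]1[CH2:4][C@@H:1](C=O)[C@H:6](C(F)(F)F)[O:7]1`. The step drawn here, read from left to right, is a 1,3-dipolar cycloaddition of a nitrone to an alkene.

The nitrone `C=CC[N+:3](=[CH2:4])[O-:7]` has a nitrogen, N3, that carries an allyl group, a double bond to the methylene carbon C4 and a single bond to O7; N3 bears a formal positive charge and O7 a formal negative one. The alkene `O=C/[CH:1]=[CH:6]/C(F)(F)F` has its double bond between C1 and C6. C1 carries the formyl group and C6 the trifluoromethyl group, so the two alkene carbons bear different groups.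

Read against these two structures, the product `C=CC[N:3]1[CH2:4][C@@H:1](C=O)[C@H:6](C(F)(F)F)[O:7]1` shows that two bonds form: C4-C1 and O7-C6. The methylene carbon C4 joins the formyl-bearing C1, and O7 joins the trifluoromethyl-bearing C6. C4-N3 drops to a single bond, and C1-C6 drops to a single bond. The new ring holds N3, C4, C1, C6 and O7, five atoms, with the allyl group still on N3. The transition state on this path is endo, with the formyl group as the reference group, and s-cis, with the oxygen of that carbonyl group on the same side of its bond to C1 as the double bond C1-C6.

Energies and bond orders enter from here on. Here the level is B3LYP-D3(BJ)/def2-SVP in the gas phase, energies are told in electronic energy and a barrier is measured from the complex of the two partners, save where something else is named. Bond orders are Wiberg bond orders in the IAO basis.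

Take the atoms of the two new bonds, C4 and C1 on one side, O7 and C6 on the other, at a point near the start of the stretch in which the bonds change. 4% of the way along the stretch of the path in which the bonds change, the electronic energy at B3LYP-D3(BJ)/def2-SVP in the gas phase lies 1.4 kcal/mol above the complex of the two partners; C4-C1 measures 2.72 Å (bond order 0.08), O7-C6 measures 2.28 Å (0.16).

The next matter is the summit of the path. How high does the path climb? The calculation gives a barrier of 7.0 kcal/mol at B3LYP-D3(BJ)/def2-SVP in the gas phase, in electronic energy, above the complex of the two partners. Beside it stands a barrier of 7.7 kcal/mol at ωB97M-V/def2-TZVP//B3LYP-D3(BJ)/def2-SVP in the gas phase, in electronic energy, above the complex of the two partners. The path has a single stage.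

Where does the transition state lie along the path? Early or late is judged here by the bond orders: on average the two forming bonds have come 40% of their way at the transition state (early under 40%, late over 60%), which makes it central; the place on the way, in per cent of the stretch, is a second measure. By that second measure, 50% of the stretch of the path in which the bonds change lies before the transition state.

The same two pairs of atoms are the ones to look at in that place: C4 and C1, O7 and C6. 50% of the way along the stretch of the path in which the bonds change, the electronic energy at B3LYP-D3(BJ)/def2-SVP in the gas phase lies 7.0 kcal/mol above the complex of the two partners; C4-C1 measures 2.24 Å (bond order 0.34), O7-C6 measures 1.88 Å (0.49). The path goes on beyond the point at 50% of that stretch: the energy there is still 27.2 kcal/mol above the minimum at the product end of the path. The step as a whole has a reaction energy of -20.2 kcal/mol at B3LYP-D3(BJ)/def2-SVP in the gas phase, in electronic energy, between the minima at the two ends of the path. For steps of this kind the more reliable ωB97M-V/def2-TZVP puts the reaction energy about 7 kcal/mol lower than B3LYP-D3(BJ)/def2-SVP does, which would make it about -27 kcal/mol for this step.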